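Notes to self on the insertion of carbon monoxide into the imine. What the forecaster could see: the drawn structures, the list of bonds that change, and the method. What it could not see: any number from the calculation. The whole step is `[C-:9]#[O+:3].[H]/N=[C:5](\C(=O)O)[CH:2](C)C>>[H]/N=[C:5](\C(=O)O)[C:9](=[O:3])[CH:2](C)C`, and partner A is `[C-:9]#[O+:3]`, which bears O3 and C9, and partner B is `[H]/N=[C:5](\C(=O)O)[CH:2](C)C`, which bears C2 and C5. Read off the drawing: C2-C9 forms, C9-C5 forms, and C2-C5 breaks, so the isopropyl carbon C2 leaves the imine carbon C5 and ends up on C9. C5 also carries the carboxylic acid group and the double bond to nitrogen.

The forecast, briefly. The forecaster pictured C2 sliding across from C5 to C9 in a triangle of three carbons. It reasoned that contact of C9 with C5 is sensible, but that a secondary alkyl carbon migrating with no metal or acid would leave separated charge poorly stabilised. The forecaster judged that the nitrogen, the acid group and the branching of the migrating carbon would bring only small relief. The forecaster argued that a full carbon-carbon bond would have to be stretched while only partial bonds come back in return, so it expected a very costly climb. The forecaster thought that making and breaking are coupled within the triangle, so the bonds should stand roughly level in their progress. It expected the breaking bond to be clearly stretched, and it expected the new bond from C9 to C5 to be slightly shorter than that. The forecaster concluded that the saddle point would be central.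

Now the calculation, geometry to begin with. At the saddle point three of the four labelled atoms form the ring, and O3 sits outside it. The optimised structure has C9-C5 at 1.45 Å at the transition state, against C9-C5 at 1.52 Å at the product end of the path. On this contact, the blind forecast of 1.95 Å for C9-C5 at the transition state came out 0.50 Å too long. The bond being given up comes next: the saddle point shows C2-C5 at 2.11 Å, starting from C2-C5 at 1.51 Å at the reactant end of the path. The blind forecast of 2.05 Å for C2-C5 at the transition state came out 0.06 Å too short, which counts as a hit. For the third side of the triangle the computed structure has C2-C9 at 2.39 Å.

A convention for what comes next: by bond order is meant the Wiberg bond order in the IAO basis, by charge the IAO charge, at B3LYP-D3(BJ)/def2-SVP. Bond by bond, C9-C5 has made 114% of its change in bond order at the transition state, and C2-C5 has made 66% of its change in bond order. For the remaining bond, C2-C9 has made 23% of its change in bond order. The forecaster expected the bonds to stand roughly level in their progress, but they are further apart than that. Over the set, on average the three forming and breaking bonds stand at 68% of their change in bond order. As to where that puts the saddle point on the path, the blind forecast that the transition state would be central does not hold: this is a late transition state.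

Finally the energy, with its convention: unless something else is named, an energy here is an electronic energy at M06-2X/def2-TZVP on geometries from B3LYP-D3(BJ)/def2-SVP in the gas phase, and a barrier is counted from the separated molecules. The climb comes out as a 72.5 kcal/mol barrier in electronic energy above the separated molecules at M06-2X/def2-TZVP//B3LYP-D3(BJ)/def2-SVP in the gas phase. Set against that number, the blind forecast of 52.0 kcal/mol for the barrier in electronic energy above the separated molecules at M06-2X/def2-TZVP//B3LYP-D3(BJ)/def2-SVP in the gas phase came out 20.5 kcal/mol too low.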